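The forecaster's first thought on seeing the structures was of what could leave the bicycle. The step is drawn like this: `COC(=O)[C@]1(SC)C[C@@:1]2(C)[N:5]=[N:9][C@@H:8]1[N:2]=[N:4]2>>COC(=O)[C@]1(SC)C[C:1](C)=[N:5][N:9]=[CH:8]1.[N:2]#[N:4]`.

What do the structures themselves say? The bridgeheads of the reactant are C1, which carries a methyl group, and C8, which carries a hydrogen. Three bridges of two atoms each join them: N4 and N2, N5 and N9, and a pair of carbons made up of a methylene group and a carbon that bears the ester group and the methylthio group. The step drawn here, read from left to right, is a retro-Diels-Alder loss of dinitrogen from the bicyclic adduct of an azine and an alkene.

Which bonds change in the drawing? C1-N4 and N2-C8 break, and the pair N2 and N4 leaves as dinitrogen. C1-N5 and C8-N9 each rise to a double bond, N2-N4 rises to a triple bond, and N9-N5 drops to a single bond. The organic product is a six-membered ring, and the ester group, the methylthio group and the methyl group all stay on it.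

Where should the transition state lie on the path? The forecaster reasoned that a bicycle with two weak nitrogen double bonds would give way to dinitrogen and a conjugated ring with a great release of free energy. It reasoned that the transition state should therefore come early.

How long should the two breaking bonds be at that point? The forecaster expected both to be stretched only moderately beyond ordinary single bonds. It also expected N2-C8 to stand a little beyond C1-N4. The forecaster judged that the methyl group on C1 would make the new double bond to N5 slower to develop.

How high should the barrier be? The forecaster thought that adducts of this type would shed nitrogen readily, and it guessed a free-energy barrier from that.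

What kind of point does the calculation locate? It is a saddle point with a single imaginary frequency of 522i cm-1. The path has a single stage.

What are the lengths of the two bonds under question? The optimised reactant has C1-N4 at 1.49 Å at the reactant end of the path. The saddle point has C1-N4 at 1.79 Å at the transition state. The forecast of 2.08 Å for C1-N4 came out 0.29 Å too long.

The other bond comes next. The optimised reactant has N2-C8 at 1.48 Å at the reactant end of the path, and the saddle point has N2-C8 at 1.79 Å at the transition state. The forecast of 2.18 Å for N2-C8 came out 0.39 Å too long.

What do the bond orders say about the same structure? Charges are IAO charges and bond orders are Wiberg bond orders in the IAO basis, at B3LYP-D3(BJ)/def2-SVP. The bond order of C1-N4 at the transition state, 0.57, and that of N2-C8, 0.59, are about the same. Within the ring that stays behind, the saddle point has a bond order of 1.23 for C1-N5 at the transition state, a bond order of 1.25 for C8-N9 and a bond order of 1.56 for N9-N5. The departing pair of nitrogens has a bond order of 2.32 for N4-N2.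

How far has the breaking come by the saddle point? C1-N4 has covered 40% of the way to its product bond order, and N2-C8 has covered 39% of the way to its product bond order. The two breaking bonds have made 39% of their change in bond order on average. The blind forecast that the transition state would be early holds: the saddle point is early.

How do the two bonds stand against each other? At the transition state, C1-N4 and N2-C8 are about equally far along, with a synchronicity of 0.99 at the transition state. Along the path C1-N4 and N2-C8 change together. In the motion across the saddle, of the stretching of the two breaking bonds in the imaginary mode, C1-N4 makes up 49%.

Now the energies, starting with the convention behind them. Energies are given in free energy (low modes after Grimme, 1 atm) at M06-2X/def2-TZVP//B3LYP-D3(BJ)/def2-SVP in the gas phase, unless something else is named, and a barrier is counted from the reactant at its lowest located minimum. The step as a whole comes with a reaction energy in free energy (low modes after Grimme, 1 atm) between the separate, relaxed molecules of the two sides at M06-2X/def2-TZVP//B3LYP-D3(BJ)/def2-SVP in the gas phase that comes to -55.4 kcal/mol.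

Does the surrounding medium alter the climb? Going from the gas phase to the SMD (solvation model based on density) continuum model of acetonitrile at B3LYP-D3(BJ)/def2-SVP, in electronic energy, moves the barrier, counted from the reactant at its lowest located minimum, by 0.4 kcal/mol, which counts as about the same. For the second medium, going from the gas phase to the SMD (solvation model based on density) continuum model of toluene at B3LYP-D3(BJ)/def2-SVP, in electronic energy, moves the barrier, counted from the reactant at its lowest located minimum, by 0.1 kcal/mol, which counts as about the same.

What remains is the height of the barrier across the functionals. With the saddle point and the minima on both sides kept as optimised at B3LYP-D3(BJ)/def2-SVP, the barrier in free energy (low modes after Grimme, 1 atm) above the reactant at its lowest located minimum in the gas phase comes to 6.9 kcal/mol at B3LYP-D3(BJ)/def2-SVP, 6.5 kcal/mol at B3LYP-D3(BJ)/6-31G(d), 9.4 kcal/mol at PBE0-D3(BJ)/def2-TZVP, 9.9 kcal/mol at ωB97X-D/6-311+G(d,p) and 8.7 kcal/mol at M06-2X/def2-TZVP. The blind forecast of 10.0 kcal/mol for the barrier in free energy (low modes after Grimme, 1 atm) above the reactant at its lowest located minimum at M06-2X/def2-TZVP//B3LYP-D3(BJ)/def2-SVP in the gas phase came out 1.3 kcal/mol too high, which counts as a hit.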